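The forecaster saw the drawn structures, the bonds that change, the level of theory, the medium and what was asked. It saw no number from the calculation. The step before it is `N#Cc1cccc([C:6]#[N+:1][O-:4])c1.CCO[C:3]#[CH:7]>>CCO[c:3]1[o:4][n:1][c:6](-c2cccc(C#N)c2)[cH:7]1`. The step drawn here, read from left to right, is a 1,3-dipolar cycloaddition of a nitrile oxide to an alkyne. Partner A is `N#Cc1cccc([C:6]#[N+:1][O-:4])c1`, which bears N1, O4 and C6, and partner B is `[CH:7]#[C:3]OCC`, which bears C3 and C7. The benzene ring of partner A carries the cyano group and the nitrile oxide group in a meta relation. C6 is the carbon of the nitrile oxide group and is joined to that ring. N1 bears a formal positive charge and O4 a formal negative charge. In partner B, C3 carries the ethoxy group through its oxygen and C7 carries a hydrogen. Two bonds form, C6-C7 and O4-C3. The product has a five-membered ring in which C3, O4, N1, C6 and C7 follow one another in that sequence, with the ethoxy group still on C3 and the cyano-substituted ring still on C6.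

The forecaster reasoned from the substituents. It argued that the ethoxy group would donate strongly into the alkyne and make C7 the nucleophilic end. It reasoned that the cyano-substituted ring would withdraw electron density and leave C6 a good electrophilic terminus. The forecaster expected donation from C7 into C6 to be the dominant interaction. C6-C7 should therefore form first and be much shorter at the transition state, and O4-C3 should lag and still be long. The forecaster judged the electron-rich alkyne and the electron-poor dipole to be a well-matched pair. Such a pair should have a low barrier, and its transition state should sit early along the path. The forecaster guessed a value for that barrier and a distance for each of C6-C7 and O4-C3.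

The calculation takes up these questions one at a time, beginning with the geometry. The optimised transition state has a single imaginary frequency of 379i cm-1, and the path has a single stage. The carbon-carbon contact comes out with C6-C7 measuring 2.12 Å at the transition state. The forecast of 2.14 Å for C6-C7 came out 0.02 Å too long, which counts as a hit. For comparison, the ring closes with C6-C7 measuring 1.43 Å at the product end of the path. On the oxygen side, the optimised structure has O4-C3 measuring 2.89 Å at the transition state. The forecast of 2.52 Å for O4-C3 came out 0.37 Å too short. The finished ring then has O4-C3 measuring 1.34 Å at the product end of the path.

Distances alone leave open how much bonding has developed at this point. By bond order is meant the Wiberg bond order in the IAO basis, by charge the IAO charge, at B3LYP-D3(BJ)/def2-SVP. The two new bonds appear with C6-C7 with a bond order of 0.30 at the transition state and O4-C3 with a bond order of 0.11. Within the old frameworks of the partners, the calculation has N1-O4 with a bond order of 1.40, C6-N1 with a bond order of 2.06 and C7-C3 with a bond order of 2.43. Set against the whole path, C6-C7 stands at 24% of its change in bond order, and O4-C3 stands at 10% of its change in bond order. The two forming bonds have made 17% of their change in bond order on average. The blind forecast that the transition state would be early holds: the saddle point is early. Along the path O4-C3 lags behind C6-C7. The motion across the saddle point gives a second view of the two bonds: C6-C7 makes up 82% of the stretching of the two forming bonds in the imaginary mode, and O4-C3 makes up 18% of the stretching of the two forming bonds in the imaginary mode.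

The energies remain. Energies are given in electronic energy at ωB97M-V/def2-TZVP//B3LYP-D3(BJ)/def2-SVP in the gas phase and a barrier is counted from the separated molecules, unless something else is named. The frontier orbitals of the two molecules come first, with the HOMO of partner B at -6.5 eV at B3LYP-D3(BJ)/def2-SVP and the LUMO of partner A at -2.3 eV at B3LYP-D3(BJ)/def2-SVP. Pairing them with the other two orbitals, the HOMO of partner A at -7.0 eV at B3LYP-D3(BJ)/def2-SVP and the LUMO of partner B at 1.3 eV at B3LYP-D3(BJ)/def2-SVP, gives two gaps: the gap from the HOMO of partner A to the LUMO of partner B at B3LYP-D3(BJ)/def2-SVP, 8.3 eV, is larger than the gap from the HOMO of partner B to the LUMO of partner A at B3LYP-D3(BJ)/def2-SVP, 4.2 eV. Between the partners at the saddle point, partner B has given up 0.12 e of charge at the transition state, and partner A has taken up 0.12 e of charge at the transition state. The climb itself divides into the cost of distorting each partner into its saddle-point geometry and the interaction between the two distorted partners. The 15.2 kcal/mol of electronic energy to distort partner A, the 5.8 kcal/mol of electronic energy to distort partner B and the electronic interaction energy of -14.3 kcal/mol between them add up to the barrier of 6.7 kcal/mol in electronic energy above the separated molecules at B3LYP-D3(BJ)/def2-SVP in the gas phase. Over the whole step, from the separate molecules to the product, the calculation has a reaction energy of -96.2 kcal/mol at ωB97M-V/def2-TZVP//B3LYP-D3(BJ)/def2-SVP in the gas phase, in electronic energy, between the separate, relaxed molecules of the two sides. The height of the saddle point comes out as a 13.0 kcal/mol barrier at ωB97M-V/def2-TZVP//B3LYP-D3(BJ)/def2-SVP in the gas phase, in electronic energy, above the separated molecules. The blind forecast of 10.5 kcal/mol for the barrier in electronic energy above the separated molecules at ωB97M-V/def2-TZVP//B3LYP-D3(BJ)/def2-SVP in the gas phase came out 2.5 kcal/mol too low.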